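Bonds to settle in `FC(F)(F)O[C@H:4]1[CH:9]=[CH:5][CH2:7]1>>FC(F)(F)O/[CH:4]=[CH:9]\[CH:5]=[CH2:7]`: C4-C7 has to break, and that is the only bond lost. No bond forms between atoms that were apart in the reactant. C4-C9 rises to a double bond, C5-C7 rises to a double bond, and C9-C5 drops to a single bond. The step drawn here, read from left to right, is an electrocyclic ring opening of a cyclobutene.

The reactant, `FC(F)(F)O[C@H:4]1[CH:9]=[CH:5][CH2:7]1`, is a four-membered carbon ring with C4, C9, C5 and C7 in that order around it. C9 and C5 carry the ring's one double bond, and each bears one hydrogen. C7 is the ring's methylene carbon, with two hydrogens, bonded to C5 and to C4. C4 is the only substituted ring atom: it is a stereocentre as drawn and bears one hydrogen and the trifluoromethoxy group, attached through oxygen. That group is an oxygen joined to a carbon with three fluorines. Its atoms carry no labels, and the carbon-oxygen bond at C4 stands on both sides of the arrow. The breaking bond C4-C7 joins the substituted carbon to the methylene carbon, and it lies opposite the C9-C5 double bond in the ring.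

The product, `FC(F)(F)O/[CH:4]=[CH:9]\[CH:5]=[CH2:7]`, is an open chain of the same four carbons, a conjugated diene: the ring is gone, and the new double bonds C4-C9 and C5-C7 are joined through the single bond C9-C5. C4 now bears the oxygen substituent and one hydrogen, C7 is a methylene end, and the double bond at C4 is drawn cis, with the oxygen and C5 on the same side.

On geometries from B3LYP-D3(BJ)/def2-SVP throughout: electronic energies in the gas phase, with barriers from the reactant at its lowest located minimum. Between B3LYP-D3(BJ)/def2-SVP and B3LYP-D3(BJ)/def2-TZVP this step's barrier moves by -2.0 kcal/mol: from 45.1 kcal/mol to 43.1 kcal/mol. That move has a median of -2.1 kcal/mol in its class (208 steps computed alike) and runs from -2.4 kcal/mol to -1.6 kcal/mol in eight of ten: this step lies inside that span. The barrier at B3LYP-D3(BJ)/def2-SVP with the class's median added came within 0.5 kcal/mol of the barrier at B3LYP-D3(BJ)/def2-TZVP in eight of ten or more of these steps: allow for as much on a next step of the class. Held against this step: the sum, 43.0 kcal/mol, lies 0.1 kcal/mol from the barrier at B3LYP-D3(BJ)/def2-TZVP, 43.1 kcal/mol: inside the allowance.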